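Consider the step `[H]/[N:8]=[N:6]/[CH:1](C(O)(O)O)[OH:5]>>OC(O)(O)[C:1]([NH:6][NH2:8])=[O:5]`, treated at B3LYP-D3(BJ)/def2-SVP in the gas phase. What is the barrier, as electronic energy counted from the minimum at the reactant end of the path, and how long is each forming or breaking bond at the transition state?

In the reactant `[H]/[N:8]=[N:6]/[CH:1](C(O)(O)O)[OH:5]`, C1 carries H1 and the hydroxyl oxygen O5, which holds H5. To reach `OC(O)(O)[C:1]([NH:6][NH2:8])=[O:5]`, C1-H1 breaks and N6-H1 forms, while O5-H5 breaks and N8-H5 forms. C1-O5 rises to a double bond and N6-N8 drops to a single bond.

From the structures the forecaster expected two unlike hydrogen transfers. The move from oxygen to the terminal nitrogen should be geometrically comfortable, whereas the shift from carbon to the adjacent nitrogen should be costly. The energy released overall was expected to temper the barrier while leaving it substantial. The forecaster reasoned that the hydrogen on carbon should be clearly pulled away from it at the saddle point. The hydroxyl hydrogen, expected to belong to the leading transfer, should be drawn away from its oxygen somewhat further relative to the equilibrium length.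

At this level the calculation gives a barrier of 31.8 kcal/mol in electronic energy above the minimum at the reactant end of the path. On the energy: the forecast of 36.0 kcal/mol for the barrier in electronic energy came out 4.2 kcal/mol too high. The saddle point shows C1-H1 at 1.28 Å at the transition state, and the forecast of 1.38 Å for C1-H1 came out 0.10 Å too long, which counts as a hit. The hydroxyl hydrogen is found with O5-H5 at 2.03 Å, and the forecast of 1.22 Å for O5-H5 came out 0.81 Å too short. As for the sequence, along the path C1-H1 lags behind O5-H5.

To sum up, the barrier is 31.8 kcal/mol in electronic energy, counted from the reactant, at B3LYP-D3(BJ)/def2-SVP in the gas phase. At the saddle point N6-H1 is 1.50 Å, N8-H5 is 1.03 Å, C1-H1 is 1.28 Å and O5-H5 is 2.03 Å.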